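What has to be known first is what is attached where, and the drawing tells it: `CCC(=O)/[C:10](=[C:6](\C)[N-:4][N+:5]#[C:3]C)[CH3:9]>>CCC(=O)[C:10](/[C:6](C)=[N:4]\[N:5]=[CH:3]\C)=[CH2:9]`. C3 carries a methyl group and is triple-bonded to N5, which bears a formal positive charge. N4, next to N5, bears a formal negative charge and sits on C6. C6 carries a methyl group of its own and is double-bonded to C10. C10 carries a propanoyl group and C9, a methyl carbon that holds H9. The drawing demands one bond formed and one broken: H9-C9 breaks and H9-C3 forms. C10-C6 drops to a single bond, C9-C10 rises to a double bond, C6-N4 rises to a double bond, and N5-C3 is drawn triple on the left and double on the right.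

The step drawn here, read from left to right, is a [1,6] shift of hydrogen from a methyl group, cis to the dipole on the far carbon of the vinyl group, to the nitrile carbon of an N-vinyl nitrile imine, giving an azine. This shift is one of two rival steps of this nitrile imine, and this calculation does not show it to beat the other, ring closure to a 4H-pyrazole.

How high is the saddle point of this shift, and what exactly does the word barrier stand for? Which kind of energy is meant, counted from which zero? A number is worth weighing only once its terms are named. What follows is electronic energy at ωB97M-V/def2-TZVP on geometries from B3LYP-D3(BJ)/def2-SVP in the gas phase, with each barrier counted from the reactant at its lowest located minimum, wherever nothing else is named. On those terms, the calculation finds a barrier of 24.1 kcal/mol at ωB97M-V/def2-TZVP//B3LYP-D3(BJ)/def2-SVP in the gas phase, in electronic energy, above the reactant at its lowest located minimum.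

Is a bare electronic energy the quantity wanted, though? Zero-point energy is the first term to ask about, and with it the step has a barrier of 21.5 kcal/mol at ωB97M-V/def2-TZVP//B3LYP-D3(BJ)/def2-SVP in the gas phase, in electronic energy with zero-point energy, above the reactant at its lowest located minimum. Enthalpy is the next kind, and here the step shows a barrier of 20.4 kcal/mol at ωB97M-V/def2-TZVP//B3LYP-D3(BJ)/def2-SVP in the gas phase, in enthalpy, above the reactant at its lowest located minimum. Free energy comes next, and the harmonic treatment brings a barrier of 24.2 kcal/mol at ωB97M-V/def2-TZVP//B3LYP-D3(BJ)/def2-SVP in the gas phase, in free energy (harmonic, 1 atm), above the reactant at its lowest located minimum.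

A free energy also needs a reference. The standard state of a free energy for a dissolved species is the reference concentration at which that species is taken to stand.

The other standard state brings a barrier of 24.2 kcal/mol at ωB97M-V/def2-TZVP//B3LYP-D3(BJ)/def2-SVP in the gas phase, in free energy (harmonic, 1 M), above the reactant at its lowest located minimum. What of the low modes? Treated after Grimme, they give a barrier of 23.1 kcal/mol at ωB97M-V/def2-TZVP//B3LYP-D3(BJ)/def2-SVP in the gas phase, in free energy (low modes after Grimme, 1 atm), above the reactant at its lowest located minimum. Both choices at once give a barrier of 23.1 kcal/mol at ωB97M-V/def2-TZVP//B3LYP-D3(BJ)/def2-SVP in the gas phase, in free energy (low modes after Grimme, 1 M), above the reactant at its lowest located minimum.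

One question remains open: how much hangs on the method itself? On unchanged geometries, the barrier in electronic energy above the reactant at its lowest located minimum in the gas phase, always with the saddle point and the minima on both sides as optimised at B3LYP-D3(BJ)/def2-SVP, comes to 23.2 kcal/mol at B3LYP-D3(BJ)/def2-SVP, 23.3 kcal/mol at B3LYP-D3(BJ)/def2-TZVP, 23.3 kcal/mol at ωB97X-D/6-311+G(d,p), 24.1 kcal/mol at ωB97X-D/def2-TZVP and 24.1 kcal/mol at ωB97M-V/def2-TZVP. Each of these can be set against the level of the geometry. The basis set alone is the first thing to test: set against B3LYP-D3(BJ)/def2-SVP, B3LYP-D3(BJ)/def2-TZVP//B3LYP-D3(BJ)/def2-SVP moves the barrier, counted from the reactant at its lowest located minimum, by 0.1 kcal/mol: the two values count as about the same; both barriers are in electronic energy in the gas phase. A different functional comes next: set against B3LYP-D3(BJ)/def2-SVP, ωB97X-D/6-311+G(d,p)//B3LYP-D3(BJ)/def2-SVP moves the barrier, counted from the reactant at its lowest located minimum, by 0.1 kcal/mol: the two values count as about the same; both barriers are in electronic energy in the gas phase. The last comparison keeps that functional with another basis set: set against B3LYP-D3(BJ)/def2-SVP, ωB97X-D/def2-TZVP//B3LYP-D3(BJ)/def2-SVP moves the barrier, counted from the reactant at its lowest located minimum, by 0.9 kcal/mol: the two values count as about the same; both barriers are in electronic energy in the gas phase.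

Where does the step lead? The azine side shows a -23.4 kcal/mol reaction energy at B3LYP-D3(BJ)/def2-SVP in the gas phase, in electronic energy, between the minima at the two ends of the path. The step has a -31.2 kcal/mol reaction energy at ωB97M-V/def2-TZVP//B3LYP-D3(BJ)/def2-SVP in the gas phase, in electronic energy, between the minima at the two ends of the path.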